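On the left of `Cl[c:7]1nc[cH:4][n:8][n:2]1.CC(C)(C1CC1)[C:6]#[CH:3]>>CC(C)(C1CC1)[c:6]1[c:7](Cl)nc[cH:4][cH:3]1.[N:8]#[N:2]`, a chlorine atom sits on C7 of the six-membered ring, and C7 is bonded to N2 and to a ring nitrogen that carries no label. C4 carries a hydrogen and is bonded to N8. N2 and N8 are neighbours, so C7 and C4 are separated on one side of the ring by these two nitrogens and on the other by a nitrogen and a ring carbon.

In the second molecule, C6 and C3 are joined by a triple bond. C6 carries a quaternary carbon with two methyl groups and a cyclopropyl ring, and C3 carries a hydrogen.

Which bonds must change? C7-C6 forms, and so does C4-C3. C7-N2 breaks, N8-C4 breaks, and N2 and N8 leave as dinitrogen. The right side shows a six-membered ring with one nitrogen, in which the carbon with the chlorine and the carbon with the quaternary group are neighbours.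

What kind of step is this, and where does the path lead from its saddle point?

As drawn, from left to right, this step is a Diels-Alder reaction of a triazine or pyridazine with an alkyne in which dinitrogen leaves in the same kinetic step. From the saddle point the path followed at this level leads down to the aromatic ring and dinitrogen and passes the bicyclic adduct's geometry without stopping at a minimum.

How high is the barrier, and how far does its number differ from one level to another? The geometry of the saddle point was found at B3LYP-D3(BJ)/def2-SVP, and each other level is a single point on it. For the energies, unless the sentence names something else, read every energy as electronic energy at B3LYP-D3(BJ)/def2-SVP in the gas phase and every barrier as measured from the separated molecules. One set of structures, the saddle point and the minima on both sides as optimised at B3LYP-D3(BJ)/def2-SVP, gives a barrier in electronic energy above the separated molecules in the gas phase of 23.2 kcal/mol at B3LYP-D3(BJ)/def2-SVP, 34.6 kcal/mol at B3LYP/6-31G(d), 23.1 kcal/mol at B3LYP-D3(BJ)/6-31G(d), 27.7 kcal/mol at M06-2X/6-311+G(d,p), 26.5 kcal/mol at M06-2X/6-31G(d) and 24.9 kcal/mol at PBE0-D3(BJ)/def2-TZVP.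

Where do the two sides of the step stand relative to each other? The geometry's own level assigns the step a reaction energy of -96.6 kcal/mol between the separate, relaxed molecules of the two sides, in electronic energy at B3LYP-D3(BJ)/def2-SVP in the gas phase. Next comes a reaction energy of -89.2 kcal/mol between the separate, relaxed molecules of the two sides, in electronic energy at B3LYP/6-31G(d)//B3LYP-D3(BJ)/def2-SVP in the gas phase, and beside it stands a reaction energy of -95.4 kcal/mol between the separate, relaxed molecules of the two sides, in electronic energy at B3LYP-D3(BJ)/6-31G(d)//B3LYP-D3(BJ)/def2-SVP in the gas phase. The calculation continues with a reaction energy of -96.5 kcal/mol between the separate, relaxed molecules of the two sides, in electronic energy at M06-2X/6-311+G(d,p)//B3LYP-D3(BJ)/def2-SVP in the gas phase. Then there is a reaction energy of -97.1 kcal/mol between the separate, relaxed molecules of the two sides, in electronic energy at M06-2X/6-31G(d)//B3LYP-D3(BJ)/def2-SVP in the gas phase. The remaining single point yields a reaction energy of -94.8 kcal/mol between the separate, relaxed molecules of the two sides, in electronic energy at PBE0-D3(BJ)/def2-TZVP//B3LYP-D3(BJ)/def2-SVP in the gas phase.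

How far does each single point stand from the barrier at the geometry's own level? Taking the levels in the same order, in electronic energy in the gas phase, the change from B3LYP-D3(BJ)/def2-SVP to B3LYP/6-31G(d)//B3LYP-D3(BJ)/def2-SVP raises the barrier, counted from the separated molecules, by 11.4 kcal/mol. Next, in electronic energy in the gas phase, the change from B3LYP-D3(BJ)/def2-SVP to B3LYP-D3(BJ)/6-31G(d)//B3LYP-D3(BJ)/def2-SVP moves the barrier, counted from the separated molecules, by 0.1 kcal/mol: the two values count as about the same. Then, in electronic energy in the gas phase, the change from B3LYP-D3(BJ)/def2-SVP to M06-2X/6-311+G(d,p)//B3LYP-D3(BJ)/def2-SVP raises the barrier, counted from the separated molecules, by 4.5 kcal/mol. In the case after that, in electronic energy in the gas phase, the change from B3LYP-D3(BJ)/def2-SVP to M06-2X/6-31G(d)//B3LYP-D3(BJ)/def2-SVP raises the barrier, counted from the separated molecules, by 3.3 kcal/mol. Finally, in electronic energy in the gas phase, the change from B3LYP-D3(BJ)/def2-SVP to PBE0-D3(BJ)/def2-TZVP//B3LYP-D3(BJ)/def2-SVP raises the barrier, counted from the separated molecules, by 1.7 kcal/mol.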